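`C[O:9][C:4][CH2:3]c1cccnc1`

Let's begin with what you can read off the drawing. C4 carries a methoxy group through O9, and its only other bond goes to C3. It bears no hydrogen. Next door, C3 carries a pyridine ring and two hydrogens, and one of those is named H3. Here is the whole step: `C[O:9][C:4][CH2:3]c1cccnc1>>C[O:9]/[CH:4]=[CH:3]\c1cccnc1`.

As drawn, from left to right, this step is a 1,2-shift of hydrogen in a singlet carbene.

What changes in the drawing? H3-C4 forms, H3-C3 breaks and C3-C4 rises to a double bond, all in the same step. That leaves you with three questions. How high is the barrier? From where do you count it? And what happens to the number when you change the level of theory?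

Before we look at any energy, fix the convention: the level is ωB97M-V/def2-TZVP//B3LYP-D3(BJ)/def2-SVP in the gas phase and the energies are given in electronic energy, unless something else is named; a barrier is counted from the reactant at its lowest located minimum. For this saddle point, the calculation gives a 25.1 kcal/mol barrier in electronic energy above the reactant at its lowest located minimum at ωB97M-V/def2-TZVP//B3LYP-D3(BJ)/def2-SVP in the gas phase.

So where does the count begin? This step has one reactant, with no partner to separate from. What about the minimum at the reactant end of the path? That starting point comes with a 25.1 kcal/mol barrier in electronic energy above the minimum at the reactant end of the path at ωB97M-V/def2-TZVP//B3LYP-D3(BJ)/def2-SVP in the gas phase.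

Now hold the geometries fixed and change the level. What do you get? The barrier in electronic energy above the reactant at its lowest located minimum in the gas phase, always with the saddle point and the minima on both sides as optimised at B3LYP-D3(BJ)/def2-SVP, comes to 23.4 kcal/mol at B3LYP-D3(BJ)/def2-SVP, 26.4 kcal/mol at M06-2X/6-31G(d), 24.5 kcal/mol at M06-2X/def2-TZVP, 24.7 kcal/mol at ωB97X-D/6-311+G(d,p) and 25.1 kcal/mol at ωB97M-V/def2-TZVP.

How does each level compare with the one used for the geometries? Take them one at a time. For the smaller basis set, in electronic energy in the gas phase, the change from B3LYP-D3(BJ)/def2-SVP to M06-2X/6-31G(d)//B3LYP-D3(BJ)/def2-SVP raises the barrier, counted from the reactant at its lowest located minimum, by 3.0 kcal/mol. With the same functional and the triple-zeta basis set, in electronic energy in the gas phase, the change from B3LYP-D3(BJ)/def2-SVP to M06-2X/def2-TZVP//B3LYP-D3(BJ)/def2-SVP raises the barrier, counted from the reactant at its lowest located minimum, by 1.1 kcal/mol. Turn to the remaining comparison, and in electronic energy in the gas phase, the change from B3LYP-D3(BJ)/def2-SVP to ωB97X-D/6-311+G(d,p)//B3LYP-D3(BJ)/def2-SVP raises the barrier, counted from the reactant at its lowest located minimum, by 1.3 kcal/mol.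

Finally, where does the step lead you? The step has a reaction energy of -50.3 kcal/mol in electronic energy between the minima at the two ends of the path at B3LYP-D3(BJ)/def2-SVP in the gas phase. The path ends with a reaction energy of -45.6 kcal/mol in electronic energy between the minima at the two ends of the path at ωB97M-V/def2-TZVP//B3LYP-D3(BJ)/def2-SVP in the gas phase.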